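`O=C1N2C[C@@H:7]2[CH2:1][NH:5]1`

Three atoms carry the whole change in connectivity, and at the saddle point they form a ring: C1, H1 and C7. In the reactant `O=C1N2C[C@@H:7]2[CH2:1][NH:5]1` C1 and C7 are bonded to each other, and H1 sits on C1. C7 also belongs to the small ring that holds the amide nitrogen, while C1 is bonded to N5.

What has to happen to these atoms? The product `[O-]C(=[N+]1C[CH2:7]1)[NH+:5]=[CH-:1]` gives the answer from its drawing. C1-C7 breaks, and this opens the ring that holds the carbonyl group. C1-H1 breaks as well, and C7-H1 forms, so the hydrogen moves from one carbon to its neighbour while the two carbons part. C1 is left with one hydrogen and a formal negative charge, and N5-C1 rises to a double bond, as does the bond from the carbonyl carbon to the nitrogen of the small ring, while the carbon-oxygen bond drops to a single bond. The small ring with its nitrogen stays closed, now with a formal positive charge on that nitrogen.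

Where were the geometries found? The saddle point and the minima on both sides of it were optimised at B3LYP-D3(BJ)/def2-SVP; every other level named below is a single point on those geometries.

How high is the saddle point, and how much does the number move when the level changes? A convention comes before any energy: unless something else is named, an energy here is an electronic energy at B3LYP-D3(BJ)/def2-SVP in the gas phase, and a barrier is counted from the minimum at the reactant end of the path.

At the geometry's own level the calculation gives a 96.3 kcal/mol barrier in electronic energy above the minimum at the reactant end of the path at B3LYP-D3(BJ)/def2-SVP in the gas phase. The product minimum stands at a reaction energy of 58.0 kcal/mol in electronic energy between the minima at the two ends of the path at B3LYP-D3(BJ)/def2-SVP in the gas phase.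

What does the same functional give with the dispersion term left out? For the climb the calculation gives a 96.8 kcal/mol barrier in electronic energy above the minimum at the reactant end of the path at B3LYP/def2-SVP//B3LYP-D3(BJ)/def2-SVP in the gas phase. As for the shift, going from B3LYP-D3(BJ)/def2-SVP to B3LYP/def2-SVP//B3LYP-D3(BJ)/def2-SVP, in electronic energy in the gas phase, moves the barrier, counted from the minimum at the reactant end of the path, by 0.4 kcal/mol, which counts as about the same. Between the two ends of the path it gives a reaction energy of 57.4 kcal/mol in electronic energy between the minima at the two ends of the path at B3LYP/def2-SVP//B3LYP-D3(BJ)/def2-SVP in the gas phase.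

What does the other functional, with its other basis set, give? Here the calculation arrives at a 100.4 kcal/mol barrier in electronic energy above the minimum at the reactant end of the path at M06-2X/def2-TZVP//B3LYP-D3(BJ)/def2-SVP in the gas phase. For the two ends it gives a reaction energy of 58.8 kcal/mol in electronic energy between the minima at the two ends of the path at M06-2X/def2-TZVP//B3LYP-D3(BJ)/def2-SVP in the gas phase. Set against the geometry's own level, going from B3LYP-D3(BJ)/def2-SVP to M06-2X/def2-TZVP//B3LYP-D3(BJ)/def2-SVP, in electronic energy in the gas phase, raises the barrier, counted from the minimum at the reactant end of the path, by 4.1 kcal/mol.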